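`C[C:3](C)(c1ccc(C(F)(F)F)cc1)[C:2](=[O:8])[N-:1][Cl:7]`

Does the chlorine leave N1 before C3 arrives there, or do both happen in one motion? Let us write the step on the board: `C[C:3](C)(c1ccc(C(F)(F)F)cc1)[C:2](=[O:8])[N-:1][Cl:7]>>C[C:3](C)(c1ccc(C(F)(F)F)cc1)[N:1]=[C:2]=[O:8].[Cl-:7]`. As drawn, from left to right, this step is a Hofmann rearrangement of an N-haloamide anion to an isocyanate and a halide ion.

We read the left side. N1 carries the formal negative charge, and it is bonded to Cl7 and to the carbonyl carbon C2. C2 holds O8 and is joined to C3, a carbon with two methyl groups and a benzene ring bearing a trifluoromethyl group at its para position. On the right side, C3 is bonded to N1, Cl7 is a chloride ion, and C2 stands between N1 and O8 in the isocyanate. We need C3-N1 as a new bond, C3-C2 and N1-Cl7 are lost, and C2-N1 rises to a double bond. Three questions are open: how far has each of these three forming and breaking bonds come at the saddle point, how much charge has moved on to Cl7, and does anything stand between the two ends of the path?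

We take the two bonds that must go: the anion has C3-C2 measuring 1.57 Å at the reactant end of the path and N1-Cl7 measuring 1.82 Å. The saddle point has lengths of 2.24 Å for C3-N1 and 1.82 Å for C3-C2 and 2.36 Å for N1-Cl7 at the transition state.

Now the progress of each bond. The bond orders are of Wiberg's kind, in the IAO basis and the charges are IAO charges, at B3LYP-D3(BJ)/ma-def2-SVP (with p functions on hydrogen). In the calculation, N1-Cl7 has made 60% of its change in bond order at the transition state, C3-C2 has made 42% of its change in bond order and C3-N1 has made 19% of its change in bond order. On the order of events at N1, along the path N1-Cl7 changes before C3-N1, and along the path C3-N1 lags behind C3-C2.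

How much negative charge has Cl7 taken up by then? Cl7 shows a charge of -0.14 e on Cl7 at the reactant end of the path and a charge of -0.66 e on Cl7 at the transition state.

And the place of the saddle point between the two ends? This is a central transition state, and the path has a single stage.

Now the height of the step: what follows is electronic energy at ωB97M-V/def2-TZVP on geometries from B3LYP-D3(BJ)/ma-def2-SVP (with p functions on hydrogen) in a conductor-like polarizable continuum model of water, with each barrier counted from the minimum at the reactant end of the path, wherever nothing else is named; the geometries were optimised in that medium too. We find a 22.0 kcal/mol barrier in electronic energy above the minimum at the reactant end of the path at ωB97M-V/def2-TZVP//B3LYP-D3(BJ)/ma-def2-SVP (with p functions on hydrogen) in a conductor-like polarizable continuum model of water. Where does the step end? The computed path closes with a reaction energy of -40.2 kcal/mol in electronic energy between the minima at the two ends of the path at ωB97M-V/def2-TZVP//B3LYP-D3(BJ)/ma-def2-SVP (with p functions on hydrogen) in a conductor-like polarizable continuum model of water.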